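I start where the forecaster started. On seeing `N#[C:9][CH2:7][C:4](=O)[NH:2]N`, the forecaster thought of a cyano group handed over from carbon to nitrogen. I want to follow that thought before I look at any number.

The structures first. C9 is the carbon of the cyano group. It hangs on the methylene carbon C7. C7 is joined to the carbonyl carbon C4, and C4 is joined to the nitrogen N2, which carries a second nitrogen. The products are `O=[C:4]=[CH2:7]` and `N#[C:9][NH:2]N`. I read off what must happen. N2-C9 forms. C7-C9 breaks. N2-C4 breaks. C7-C4 rises to a double bond. The reacting atoms N2, C4, C7 and C9 close a ring of four atoms at the transition state.

Now the forecaster's argument. The forecaster reasoned that a shift through four centres should be costly. It reasoned that the nitrogen lone pair shares with the carbonyl group, so that letting go of C4 should be expensive. It thought that the cyano carbon should attract a neutral amide nitrogen only weakly. It expected poor orbital overlap in so tight an array. From these points the forecaster concluded that the barrier should be that of a thermal shift of this type. The forecaster assumed that the products would lie above the reactant in energy, so that the transition state should look like the products and come late. It therefore expected the amide bond to be stretched well past its starting length. It expected the new bond from nitrogen to the cyano carbon to be quite short already.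

That is the forecast. I move to the calculation, and I take geometry before energy.

I begin with the new bond. The optimised saddle point has an N2-C9 distance of 1.49 Å at the transition state. For reference, the finished bond shows an N2-C9 distance of 1.33 Å at the product end of the path. On this length, the blind forecast of 1.85 Å for N2-C9 at the transition state is 0.36 Å longer than the calculated value.

Next the amide bond. It sets out with an N2-C4 distance of 1.36 Å at the reactant end of the path. At the top of the path I find an N2-C4 distance of 1.69 Å at the transition state. The forecast of 1.95 Å for N2-C4 is 0.26 Å longer than the calculated value.

The third bond is the one from the methylene carbon to the cyano carbon. The calculation has a C7-C9 distance of 1.46 Å at the reactant end of the path and then a C7-C9 distance of 1.94 Å at the transition state. What moves at the saddle point? The structure has a single imaginary frequency of 501i cm-1, and of the stretching of the three forming and breaking bonds in the imaginary mode, C7-C9 makes up 73%.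

Lengths are one measure. I want a second one, and I fix the terms: by bond order is meant the Wiberg bond order in the IAO basis, by charge the IAO charge, at B3LYP-D3(BJ)/def2-SVP. I go bond by bond and commit to each. N2-C9 has made 70% of its change in bond order at the transition state. C7-C9 has made 58% of its change in bond order. N2-C4 has made 49% of its change in bond order. The bond inside the ketene fragment shows a bond order of 1.25 for C7-C4. As a single figure, on average the three forming and breaking bonds stand at 59% of their change in bond order. The spread among the bonds is expressed by a synchronicity of 0.91 at the transition state, and along the path the bonds change in one stage. That brings me to where the saddle point lies on the path: the blind forecast that the transition state would be late does not hold: the saddle point is central.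

Only the energy is left. The convention comes before any value: barriers are counted from the minimum at the reactant end of the path; unless something else is named they are given in electronic energy, in the gas phase, at ωB97M-V/def2-TZVP//B3LYP-D3(BJ)/def2-SVP. The two ends of the path are separated by a 43.0 kcal/mol reaction energy in electronic energy between the minima at the two ends of the path at ωB97M-V/def2-TZVP//B3LYP-D3(BJ)/def2-SVP in the gas phase. How high is the climb? The computed path shows an 89.0 kcal/mol barrier in electronic energy above the minimum at the reactant end of the path at ωB97M-V/def2-TZVP//B3LYP-D3(BJ)/def2-SVP in the gas phase. Here the blind forecast of 62.0 kcal/mol for the barrier in electronic energy above the minimum at the reactant end of the path at ωB97M-V/def2-TZVP//B3LYP-D3(BJ)/def2-SVP in the gas phase lies 27.0 kcal/mol under the calculated value.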